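Which bonds have to be made and broken in `C[C:5]1=[C:3](C)C[C:1](=O)[NH:4]1>>[H]/[N:4]=[C:5](\C)[C@@:3]1(C)C[C:1]1=O`?

The bonds that change in this step: a carbon-carbon bond forms, a carbon-nitrogen bond breaks, a carbon-nitrogen single bond becomes a double bond and a carbon-carbon double bond becomes a single bond; the members of its class, steps that start from one molecule, drawn from two public data sets and recomputed here, share this pattern. For the class it counts which bonds change and which of them share an atom, nothing else in the molecule; no member has more than 10 non-hydrogen atoms.

What is the starting molecule? It is a cyclic amide with a five-membered ring made of C1, N4, C5, C3 and one unlabelled methylene carbon. C1 is the carbonyl carbon, bonded to the ring nitrogen N4, and N4 bears one hydrogen. The ring double bond joins C5 to C3, and each of these two carbons bears a methyl group. The methylene carbon links C3 to C1.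

Which labelled atoms carry the changes? C1 and C3 are the two atoms bonded to the methylene carbon, and C1-C3 forms between them. N4-C1, the amide bond, breaks. N4-C5 rises to a double bond, and C5-C3 drops to a single bond. At the saddle point, the reacting atoms C1, C3, C5 and N4 form a ring of four atoms.

What is new in the product? It is a cyclopropanone: a three-membered ring of C1, C3 and the methylene carbon, with the carbonyl group at C1. C3 is now a stereocentre bonded to four carbons: C1, the methylene carbon, its methyl group and C5. C5 is the carbon of an open-chain imine, with N4 as its nitrogen.

In this class one molecule passes through the saddle point; its barriers here are measured from the minimum at the reactant end of the path, at B3LYP-D3(BJ)/def2-SVP, on that level's own geometries and harmonic frequencies, the gas ideal at 1 atm, 298.15 K. Zero-point energy, thermal enthalpy and entropy all change on the way up; the first two changes, and minus the temperature times the third, make the electronic barrier a free energy of activation. In free energy the barrier of this step reads 69.7 kcal/mol, in electronic energy 72.8 kcal/mol: they differ by the correction, -3.1 kcal/mol. The entropy term alone comes to -0.8 kcal/mol: a single molecule keeps its translation and nearly all its rotation on the way to the saddle point. 194 steps of the class are counted: their median correction is -1.7 kcal/mol, and four of five run from -3.4 kcal/mol to -0.6 kcal/mol; this step's correction lies inside that range. An estimate for a further step of the class: its electronic barrier with 1.7 kcal/mol taken off, give or take 1.7 kcal/mol; at least four counted steps in five bear that out. On this step the rule predicts 71.1 kcal/mol, the calculation finds 69.7 kcal/mol, 1.4 kcal/mol away, inside the margin.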